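`O=[C:4]=[C:9](Cl)Cl.CC(C)CC(C)(C)[C:1]#[CH:3]`

The bonds to be made are C9-C3 and C4-C1, in the reaction `O=[C:4]=[C:9](Cl)Cl.CC(C)CC(C)(C)[C:1]#[CH:3]>>CC(C)CC(C)(C)[C:1]1=[CH:3][C:9](Cl)(Cl)[C:4]1=O`. The step drawn here, read from left to right, is a [2+2] cycloaddition of a ketene with an alkyne to a cyclobutenone. On the left stands dichloroketene, a chain of three heavy atoms plus two chlorine atoms: C4 has a double bond to oxygen and a double bond to C9, and C9 bears both chlorine atoms. Its partner is a terminal alkyne, with a triple bond between C1 and C3. C3 bears one hydrogen atom. C1 bears a carbon that carries two methyl groups and an isobutyl group. On the right stands one molecule, with a four-membered ring and a ketone group. The new bond C9-C3 joins the chlorine-bearing carbon of the ketene to the hydrogen-bearing end of the alkyne. The new bond C4-C1 joins the carbon bonded to oxygen to the alkyne end with the alkyl group. No bond is drawn as broken outright: C9-C4 drops to a single bond, and C1-C3 drops to a double bond. C9 now has four single bonds, to two chlorine atoms, C3 and C4. C4 is the carbonyl carbon of the ring, bonded to C1 and C9. One set of geometries, optimised at B3LYP-D3(BJ)/def2-SVP, serves both levels; the energies are electronic, in the gas phase; a reaction energy is the difference between the separate, relaxed molecules of the two sides. For this step the calculation gives a reaction energy of -60.2 kcal/mol at B3LYP-D3(BJ)/def2-SVP and of -52.7 kcal/mol at B3LYP-D3(BJ)/def2-TZVP: a shift of +7.5 kcal/mol. For this class (108 counted steps), shifts run from +6.0 kcal/mol to +9.0 kcal/mol in eight cases of ten, with a median of +7.3 kcal/mol; not among those counted, this step lies inside that span. On a further step of the class, its reaction energy at B3LYP-D3(BJ)/def2-SVP plus 7.3 kcal/mol stands for the one at B3LYP-D3(BJ)/def2-TZVP, give or take 1.7 kcal/mol, as far as that span reaches from the median; that margin is on the change of level alone. For this step the rule yields -60.2 kcal/mol plus 7.3 kcal/mol, that is -52.9 kcal/mol; the calculation at B3LYP-D3(BJ)/def2-TZVP has -52.7 kcal/mol; the difference, 0.2 kcal/mol, is inside the margin; without the median shift the two values lie 7.5 kcal/mol apart.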